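Look at the step as drawn, `C[C:8]#[N+:3][C-:10](c1ccco1)[CH:4]=[C:6](C)[CH3:5]>>C/[CH:8]=[N:3]/[C:10](c1ccco1)=[CH:4]\[C:6](C)=[CH2:5]`: the bond H5-C5 has to break and the bond H5-C8 has to form. As drawn, from left to right, this step is a [1,6] shift of hydrogen from a methyl group, cis to the dipole on the far carbon of the vinyl group, to the nitrile carbon of a C-vinyl nitrile ylide, giving a 2-azatriene. What sits on and around these atoms? C5 starts as a methyl carbon on C6, and C6 carries a second methyl group. C8, the nitrile carbon, carries a methyl group of its own, and C10, between N3 and C4, bears the furan ring. Moving one hydrogen is not all that the drawing asks for: C5-C6 rises to a double bond, C6-C4 drops to a single bond, C4-C10 rises to a double bond and N3-C8 drops from a triple to a double bond.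

Now go to the saddle point. How long are the two bonds to the travelling hydrogen there? The optimised structure has 1.44 Å for H5-C8 and 1.30 Å for H5-C5 at the transition state. For comparison, take H5-C5 measuring 1.11 Å at the reactant end of the path and H5-C8 measuring 1.11 Å at the product end of the path.

How far has each of the two bonds come? To count that, note that bond orders are Wiberg bond orders in the IAO basis and charges are IAO charges, at B3LYP-D3(BJ)/def2-SVP. H5-C8 stands at 42% of its change in bond order at the transition state, and H5-C5 stands at 43% of its change in bond order. Does one of them stand ahead of the other? At the transition state, H5-C5 and H5-C8 are about equally far along. Where does that place the saddle point between reactant and product? This is a central transition state, and along the path the bonds change in one stage.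

What about the carbon chain that has to reorganise? In the calculation you find C5-C6 with a bond order of 1.24 at the transition state, C6-C4 with a bond order of 1.53 and C4-C10 with a bond order of 1.25. Beside them stands N3-C10 with a bond order of 1.34.

What charge does H5 carry on its way across? The computed values are a charge of 0.13 e on H5 at the reactant end of the path and a charge of 0.13 e on H5 at the transition state. And what motion carries the system over the pass? The saddle point has a single imaginary frequency of 1095i cm-1, and H5-C8 makes up 53% of the stretching of the two forming and breaking bonds in the imaginary mode.

Only now turn to the energy. Unless something else is named, barriers are counted from the reactant at its lowest located minimum and given in electronic energy, in the gas phase, at ωB97M-V/def2-TZVP//B3LYP-D3(BJ)/def2-SVP. How high is the pass? Crossing it takes a 14.2 kcal/mol barrier at ωB97M-V/def2-TZVP//B3LYP-D3(BJ)/def2-SVP in the gas phase, in electronic energy, above the reactant at its lowest located minimum. And where does the step end, once you reach `C=C(C)/C=C(\N=C\C)c1ccco1`? It closes with a reaction energy of -25.2 kcal/mol at ωB97M-V/def2-TZVP//B3LYP-D3(BJ)/def2-SVP in the gas phase, in electronic energy, between the reactant and the product, each at its lowest located minimum.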